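`CC(C)(C)c1ccc(c(Nc2[n:1][c:2]([N:8]3[CH2:5][CH2:6][N:7]([CH2:9][CH2:3]3)[CH2:4]C3CCOCC3)nc3ncn(C)c32)c1)C`

A: This molecule has a purine core, whose imidazole part carries a methyl group on nitrogen. An amino bridge joins the core to a benzene ring bearing methyl and tert-butyl groups. At C2 the core holds a piperazine ring through N8, and from N7 of that piperazine, C4 leads on to a tetrahydropyran ring.

B: Here is the drawing: `CC(C)(C)c1ccc(c(Nc2[n:1][c:2]([N:8]3[CH2:5][CH2:6][N:7]([CH2:9][CH2:3]3)[CH2:4]C3CCOCC3)nc3ncn(C)c32)c1)C`. Which atoms move?

A: The piperazine ring moves, along the chain C5-C6-N7-C9-C3-N8. The step is a piperazine ring passing out of its chair.

B: Where do the figures come from?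

A: The source of both geometries and energies is a neural network potential, OrbMol v2.

B: Which forms does the path join?

A: The two minima are a chair and a boat-like form. In the chair, C4 on N7 is equatorial.

B: The forecaster saw only the drawing and the motion, and reasoned as follows.

The forecaster began with N8, whose lone pair leaked into the electron-poor heteroaromatic ring, and judged that nitrogen almost flat and already easing the torsion at that end of the chair. It allowed a little cost for holding that conjugation during the motion, though N8 seemed able to tolerate moderate twisting. At N7 it saw a pyramidal amine with soft torsions, able to flatten or invert partway, which let the side chain on C4 swing away pseudo-equatorially and avoid any flagpole clash. The aryl amino and tert-butyl groups it dismissed as too distant to matter. The main cost, in its view, lay in eclipsing the C5-C6 and C3-C9 bridges in a half-chair-like transition state, the usual toll for a saturated ring of this size. It trimmed that toll somewhat for the flattened N8 and the soft amine torsions, counted on no gas-phase hydrogen bond to help or hinder, and committed to a figure just under that toll.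

A: What stands behind the calculation?

B: The potential mimics ωB97M-V with def2-TZVPD.

A: Now the path itself, with the scale first.

B: Barriers count from the starting form, in gas-phase electronic energy. The ring passes a saddle point 7.6 kcal/mol above the start. The barrier is that of a single initial conformer.

A: And the geometry around N8?

B: The angle sum at N8 goes from about 355° in the chair to 360° at the saddle and to about 345° in the boat-like form. At the transition state the tilt about C2-N8, counted from flat, comes to about 0°.

A: Where does the path end?

B: The end lies at 0.8 kcal/mol against the start, which counts as level.

A: And beyond that end?

B: This is the first leg of a ring inversion; the way on to the other chair was not computed.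

A: What is the verdict on the forecast?

B: The forecast of 9.6 kcal/mol for the barrier lay 2.0 kcal/mol too high.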